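In `C[CH2:4][CH2:7][O:3][C:6](C)=[O:5]` the ester oxygen O3 is bonded to the methylene carbon C7, and the neighbouring carbon C4 carries a methyl group and the hydrogen H4. The carbonyl oxygen O5 sits on C6, which also bears a methyl group. The atoms O5, C6, O3, C7, C4 and H4 can close a ring of six atoms. Within that ring H4-O5 forms, H4-C4 breaks and C7-O3 breaks. C4-C7 rises to a double bond, O3-C6 rises to a double bond, and C6-O5 drops to a single bond. The products are `C=CC` and `CC(=O)O`.

The forecaster reasoned that a primary carbon at C7 would stabilize developing positive character poorly. It reasoned that the methyl group on C4 would help only slightly. The forecaster argued that the exchange of two sigma bonds for an oxygen-hydrogen bond and a pi bond should cost energy.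

For the energies, the level is M06-2X/def2-TZVP//B3LYP-D3(BJ)/def2-SVP in the gas phase and the energies are given in electronic energy, unless something else is named; a barrier is counted from the reactant at its lowest located minimum. At this level the saddle point lies at a barrier of 55.7 kcal/mol. On the height of the step, the forecast of 43.0 kcal/mol for the barrier came out 12.7 kcal/mol too low. On the balance between the two sides, the blind forecast of 17.0 kcal/mol for the reaction energy between the separate, relaxed molecules of the two sides at M06-2X/def2-TZVP came out 0.6 kcal/mol too low, which counts as a hit.

The zero-point energy is the vibrational energy that a molecule keeps in its ground state. In this calculation going from electronic energy to electronic energy with zero-point energy lowers the barrier by 4.9 kcal/mol. The enthalpy adds the thermal energy of translation, rotation and vibration. At this level going from electronic energy to enthalpy lowers the barrier by 4.8 kcal/mol. The free energy adds the entropy term, here with every vibration treated as a harmonic oscillator. The calculation gives a barrier of 50.5 kcal/mol in free energy (harmonic, 1 atm) above the reactant at its lowest located minimum at M06-2X/def2-TZVP//B3LYP-D3(BJ)/def2-SVP in the gas phase. In the treatment after Grimme the entropy of each vibration is a blend of a harmonic oscillator's and a free rotor's, and the softer the vibration, the more of the rotor goes into it. This treatment gives a barrier of 50.7 kcal/mol in free energy (low modes after Grimme, 1 atm) above the reactant at its lowest located minimum at M06-2X/def2-TZVP//B3LYP-D3(BJ)/def2-SVP in the gas phase.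

The starting point is the second choice. Counted along the path, the calculation gives a barrier of 55.7 kcal/mol in electronic energy above the minimum at the reactant end of the path at M06-2X/def2-TZVP//B3LYP-D3(BJ)/def2-SVP in the gas phase. The third choice is the level of theory, and in these calculations the same saddle point gives a barrier in electronic energy above the reactant at its lowest located minimum of 49.2 kcal/mol at B3LYP-D3(BJ)/def2-SVP, 48.2 kcal/mol at B3LYP-D3(BJ)/def2-TZVP, 51.1 kcal/mol at PBE0-D3(BJ)/def2-SVP, 54.3 kcal/mol at ωB97M-V/def2-SVP and 55.7 kcal/mol at M06-2X/def2-TZVP. For a surrounding medium, the model gives that going from the gas phase to a conductor-like polarizable continuum model of toluene at B3LYP-D3(BJ)/def2-SVP moves the barrier by 0.1 kcal/mol, which counts as about the same, and going from the gas phase to a conductor-like polarizable continuum model of acetonitrile at B3LYP-D3(BJ)/def2-SVP moves the barrier by 0.2 kcal/mol, which counts as about the same.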